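`C[C@H:5]1[CH:2]=[C:7](C(=O)C(F)(F)F)[O:9]1>>C/[CH:5]=[CH:2]/[C:7](C(=O)C(F)(F)F)=[O:9]`

`C[Si](C)(C)C[C:7]1=[CH:2][C@H:5](C)[O:9]1>>C[Si](C)(C)C[C:7](/[CH:2]=[CH:5]/C)=[O:9]`

As drawn, from left to right, either reaction is a four-electron ring opening of a 2H-oxete.

The one change between the two structures is the group on C7: the trifluoroacetyl member carries a ketone carbon there, bearing a trifluoromethyl group, and the (trimethylsilyl)methyl member carries a methylene carbon, bearing a trimethylsilyl group. Each reactant is a four-membered ring of three carbon atoms and one oxygen atom, with one carbon-carbon double bond in the ring. The ring runs from O9 through C5 and C2 to C7 and back to O9. C7-C2 is the double bond of the ring, and C5 is the saturated ring carbon, bearing a methyl group and a hydrogen. In both members O9-C5 breaks and the ring opens. O9-C7 rises to a double bond, C2-C5 rises to a double bond, and C7-C2 drops to a single bond. The varied group stands on a ring carbon that keeps its three neighbours, next to O9, one end of the bond that breaks. Both products are open-chain ketones with C7 as the carbonyl carbon and a trans double bond between C2 and C5. The trifluoroacetyl member gives a diketone with its two carbonyl carbons directly joined.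

Either member's barrier starts from the reactant at its lowest located minimum; every barrier below is an electronic energy at B3LYP-D3(BJ)/def2-SVP; two barriers that lie 1.0 kcal/mol or less apart count as too close to call; both media use one set of geometries, optimised in the gas phase. The trifluoroacetyl member's barrier stands at 23.4 kcal/mol and the (trimethylsilyl)methyl member's at 22.3 kcal/mol in the gas phase; the (trimethylsilyl)methyl member's is the lower by 1.1 kcal/mol. In a conductor-like polarizable continuum model of toluene, the trifluoroacetyl member has a barrier of 22.7 kcal/mol and the (trimethylsilyl)methyl member one of 21.6 kcal/mol; the (trimethylsilyl)methyl member's is the lower by 1.1 kcal/mol. The change from the gas phase to the conductor-like model of toluene moves the trifluoroacetyl member's barrier by -0.7 kcal/mol and the (trimethylsilyl)methyl member's by -0.7 kcal/mol; the gap, the (trimethylsilyl)methyl member's barrier less the trifluoroacetyl member's, stays at -1.1 kcal/mol: unchanged to the tenth. Among 368 counted pairs that 264 reactions of the class form, a barrier's move has a median size of 1.0 kcal/mol, a gap's move one of 0.2 kcal/mol, and eight of ten gaps move by no more than 0.5 kcal/mol; 296 of the pairs have a gap that is called in the gas phase: in the conductor-like model of toluene the order is kept in 289 of these, turned round in none and too close to call in 7; this pair is among those counted. For a further pair of this class, take the gap in the gas phase as the estimate of the gap in the conductor-like model of toluene, usually to within 0.5 kcal/mol; a single barrier is another matter: its median move, 1.0 kcal/mol, is at least twice the gap's, 0.2 kcal/mol; how true the continuum model is lies outside these numbers. With 0.0 kcal/mol, the move of this pair's gap lies within the allowance of 0.5 kcal/mol; the (trimethylsilyl)methyl member has the lower barrier in the gas phase and in the conductor-like model of toluene alike: the order holds.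

How often such an estimate holds was counted on some computed cases of the class; for further cases it may hold less often.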